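`C[C:9](=O)[NH:4][C@@H:3](C)[O:6]O`

Bonds to make and break, by label: C9-O6, N4-C9, C3-O6, and C3-N4 as the one whose order changes, all in `C[C:9](=O)[NH:4][C@@H:3](C)[O:6]O>>[H]/[N:4]=[CH:3]\C.C[C:9](=O)[O:6]O`. The class of this step gathers steps that start from one molecule, drawn from two public data sets and recomputed at one level, in each of which, as here, a carbon-oxygen bond forms, a carbon-nitrogen bond breaks, a carbon-oxygen bond breaks and a carbon-nitrogen single bond becomes a double bond. The sorting looks at the changing bonds and at which of them share an atom, at nothing beyond in the molecule; the members hold up to 10 non-hydrogen atoms.

The reactant is a single open-chain molecule, an amide with a hydroperoxy group on the carbon attached to its nitrogen. C9 is the acyl carbon: it bears a methyl group and a carbonyl oxygen, and its third bond goes to N4. N4 carries one hydrogen and links C9 to C3. C3 is a stereocentre, with four different substituents: N4, O6, a methyl group and a hydrogen. O6 is the inner oxygen of the hydroperoxy group: besides C3 it bears a second oxygen, and that oxygen bears the hydroperoxy hydrogen. N4-C9 breaks, C3-O6 breaks and C9-O6 forms, with O6 passing from C3 to C9. At the saddle point the reacting atoms C3, N4, C9 and O6 form a ring of four atoms. One molecule becomes two: a peroxy acid, in which C9 now bears O6 beside its methyl group and carbonyl oxygen, and an imine, in which C3-N4 rises to a double bond, N4 bears one hydrogen and C3 bears one hydrogen and a methyl group.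

In this class one molecule passes through the saddle point; level, geometries and harmonic frequencies: B3LYP-D3(BJ)/def2-SVP; an ideal gas, 298.15 K, 1 atm; barriers count from the minimum at the reactant end of the path. A Gibbs free energy of activation adds to the electronic barrier the changes in zero-point energy, thermal enthalpy and, times minus the temperature, entropy. This step's barrier is 55.1 kcal/mol in electronic energy and 53.3 kcal/mol in free energy: a correction of -1.8 kcal/mol. 134 steps of the class are counted: their median correction is -2.9 kcal/mol, and four of five run from -4.4 kcal/mol to -1.5 kcal/mol; this step's correction lies inside that range. To estimate a further step of this class, take 2.9 kcal/mol off its electronic barrier and expect to be within 1.5 kcal/mol, as for at least four in five counted steps. 55.1 kcal/mol less 2.9 kcal/mol leaves 52.2 kcal/mol; computed: 53.3 kcal/mol; the gap, 1.1 kcal/mol, lies inside the margin.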